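`C[n:4]1[n:1][c:2](C2CC2)[o:9][c:7]1=O`

Take C2-O9 and N4-C7, and keep your eye on those two labels as you read the reaction as drawn: `C[n:4]1[n:1][c:2](C2CC2)[o:9][c:7]1=O>>C[N-:4][N+:1]#[C:2]C1CC1.O=[C:7]=[O:9]`. As drawn, from left to right, this step is a loss of carbon dioxide from a 1,3,4-oxadiazol-2(3H)-one to a nitrile imine.

What has to happen at those two places? C2-O9 breaks, and N4-C7 breaks. And what has to be made? Look for a new bond between two atoms that start out unbonded, and you find none: every pair of atoms joined in the products is already joined in the reactant. What you do find is a change in the drawn bonds between atoms that stay joined: C7-O9 rises to a double bond, and C2-N1 ends as a triple bond.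

Now take the molecules one at a time. The reactant, `C[n:4]1[n:1][c:2](C2CC2)[o:9][c:7]1=O`, is a ring of five atoms, and you can walk round it: N4 to N1, N1 to C2, C2 to O9, O9 to C7, and C7 back to N4. What does that ring carry? N4 bears a methyl group. C2 bears a cyclopropyl group. C7 bears a carbonyl oxygen outside the ring, an atom with no label. N1 and O9 carry no substituent at all.

What do you get when you cut the ring at those two bonds? Two fragments. One holds C7, O9 and the unlabelled oxygen: that is carbon dioxide, `O=[C:7]=[O:9]`, with C7 standing between its two oxygens. The other is the chain of N4, N1 and C2, drawn as `C[N-:4][N+:1]#[C:2]C1CC1`. Where are the formal charges in that chain? N4 carries the negative one and N1 the positive one. And N1 itself? It stands between N4 and C2 in the ring and in the chain, bonded to both of them on each side of the arrow. The methyl group stays on N4, and the cyclopropyl group stays on C2, with its three-membered ring drawn the same on both sides. So at the reacting atoms you have a methyl group on the nitrogen of one breaking bond and a cyclopropyl group on the carbon of the other, while C7 leaves with both oxygens.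

Energies are electronic, at B3LYP-D3(BJ)/def2-SVP in the gas phase, counted from the minimum at the reactant end of the path; how far a bond has come means the share made of its change in Wiberg bond order between the path's two ends. The barrier comes to 52.3 kcal/mol, the reaction energy to +42.8 kcal/mol. The saddle point in numbers: C2-O9 2.51 Å (bond order 0.09) and N4-C7 1.64 Å (bond order 0.65). 68%: so far, on the mean, the two breaking bonds have come at the saddle point; over 89 steps of the class, computed alike, the median is 70%, and the middle eight tenths run from 68% to 70%: this step lies at the lower edge of that span, within a point of its end. Cut in two at their median reaction energy, +38.3 kcal/mol, these steps stand so: the less uphill half has its saddle points at a median of 70%, the other half at 69%: within a point of each other: in this class the two halves do not part; this step is of the more uphill half. Three classes computed alike, in the order of their median reaction energies, each with that median and with the median of how far the bonds have come at its saddle points: a [2+2] cycloaddition of a ketene with an alkyne to a cyclobutenone, 39 steps: -40.0 kcal/mol, 42%; a four-electron ring opening of a 2H-oxete, 216 steps: -27.6 kcal/mol, 48%; this step's class, 89 steps: +38.3 kcal/mol, 70%. Of every 100 steps of this step's class 99 have the bond in C2-O9's place further along at the saddle point, 0 the one in N4-C7's place, and in 1 the two are level or no call can be made; in this step C2-O9 is the further along. In this step's class the bonds have come within 2 points of the class's median in eight of ten or more of the steps: so much to allow for on a next step of the class.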